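Question: how high is the barrier of the step `Brc1cc(Br)[c:5](c(-c2c(Br)c(Br)c(n2C)Br)c1)[O-:2].C=C[CH2:1][Br:8]>>[O:2]([c:5]1c(Br)cc(cc1-c1n(c(Br)c(Br)c1Br)C)Br)[CH2:1]C=C.[Br-:8]`, and which number carries that name?

Answer: the new bond O2-C1 forms and the bond C1-Br8 breaks. In the reactants O2 bears the formal negative charge and is bonded to the aryl carbon C5, while C1 is the methylene carbon of the allyl bromide; in the products Br8 is the bromide ion. The step is a halide displacement at carbon by an aryloxide.

Three things are open. How high does the saddle point lie in electronic energy? What does the barrier become in another kind of energy? From where is it counted, and how much does that choice weigh?

The measure is gas-phase electronic energy, from the isolated molecules, if nothing else is said. Both energies and geometries were produced by OrbMol v2, a neural network potential. For this step the computation yields a 5.5 kcal/mol barrier in electronic energy above the separate molecules. The barrier is that of one initial conformer.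

The next kind of energy at hand is free energy, with low modes treated after Grimme. In that treatment each vibration's entropy lies between that of a harmonic oscillator and that of a free rotor, and the softer the vibration, the closer to the rotor, while zero-point energy and enthalpy stay harmonic. Free energy (1 atm, 298 K, low modes treated after Grimme) in place of electronic energy raises the barrier counted from the separate molecules by 13.9 kcal/mol. The step then has a 19.4 kcal/mol barrier in free energy above the separated molecules.

Now the zero of the count. The reactant side offers a second zero beside the one used so far. The electronic barrier is 11.8 kcal/mol higher from the partners' complex than from the isolated molecules. On that second zero the calculation gives a 17.3 kcal/mol barrier in electronic energy above the two partners' complex. In free energy the same zero carries a 17.9 kcal/mol barrier in free energy above the two partners' complex. The potential approximates ωB97M-V with def2-TZVPD.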